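Bonds to track, by label, in `CC[C@@H:3](C1CC1)[C:6](=O)[N:9]=[N+:4]=[N-:7]>>CC[C@@H:3](C1CC1)[N:9]=[C:6]=O.[N:4]#[N:7]`: C3-N9 is new, while C3-C6 and N9-N4 are gone. The step drawn here, read from left to right, is a Curtius rearrangement. Left side: one molecule, an acyl azide. C6 is the carbonyl carbon, double-bonded to its oxygen and single-bonded to C3 and to N9. From N9 runs the azide chain, N9 to N4 to N7, drawn with double bonds, a formal plus charge on N4 and a formal minus charge on N7. Right side: two molecules. One is an isocyanate, in which C3 carries N9 and N9 is doubly bonded to C6. The other is dinitrogen, made of N4 and N7 joined by a triple bond, with neither formal charge left. C3 passes from C6 to N9, and N4 leaves N9 with N7 attached. C6-N9 rises to a double bond. N4-N7, a double bond as drawn on the left, is the triple bond of the dinitrogen. C6 has two neighbours on the right side, N9 and the oxygen. C3 is a stereocentre on both sides. Besides its bond to C6 or N9, it bears a hydrogen, an ethyl group and a cyclopropyl ring of three carbons. The geometries come from B3LYP-D3(BJ)/def2-SVP and stay the same at both levels; electronic energies in the gas phase are used throughout; reaction energies are differences between the separate, relaxed molecules of the two sides. From B3LYP-D3(BJ)/def2-SVP to B3LYP-D3(BJ)/def2-TZVP this step's reaction energy goes from -45.2 kcal/mol to -50.0 kcal/mol, a shift of -4.8 kcal/mol. For this class (224 counted steps), the median shift is -4.8 kcal/mol, with eight of ten between -5.4 kcal/mol and -4.5 kcal/mol; among those counted, this step lies inside that span. On a further step of the class, the estimate of the reaction energy at B3LYP-D3(BJ)/def2-TZVP is the value at B3LYP-D3(BJ)/def2-SVP less 4.8 kcal/mol, usually to within 0.6 kcal/mol, as far as that span reaches from the median; the margin tells how well the one level can stand in for the other in this class, not how accurate either is. Worked on this step, -45.2 kcal/mol less 4.8 kcal/mol makes -50.0 kcal/mol: the value at B3LYP-D3(BJ)/def2-TZVP, to the tenth.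

How often such an estimate holds was counted on some computed cases of the class; for further cases it may hold less often.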